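`COC(=O)[c:8]1[n:1][n:3][n:4](COC(C)=O)[n:9]1`

The five-membered tetrazole ring carries a methyl ester on its only carbon, C8, and an acetoxymethyl group on N4. The ring atoms N1 and N9 flank C8, while N3 and N9 flank N4. The step is drawn as `COC(=O)[c:8]1[n:1][n:3][n:4](COC(C)=O)[n:9]1>>COC(=O)[C:8]#[N+:9][N-:4]COC(C)=O.[N:1]#[N:3]`. As drawn, from left to right, this step is a loss of dinitrogen from a 2,5-disubstituted tetrazole to a nitrile imine. Two ring bonds break, C8-N1 and N4-N3, and the atoms N1 and N3 leave as dinitrogen. N9 stays between C8 and N4 in the open chain.

How high should the climb be? The forecaster reasoned that fragmentation of this ring should need strong heating. The forecaster argued that the ester on C8 should stabilise the dipole and lower both the barrier and the reaction energy. The products would pay for an unstable dipole and for the lost stabilisation of the ring. The very stable dinitrogen molecule should weigh against that cost. The forecaster concluded that the step should remain uphill overall.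

For all that follows, barriers are counted from the reactant at its lowest located minimum; unless something else is named they are given in electronic energy, in the gas phase, at ωB97M-V/def2-TZVP//B3LYP-D3(BJ)/def2-SVP. The calculation places the saddle point at a barrier of 45.5 kcal/mol in electronic energy above the reactant at its lowest located minimum at ωB97M-V/def2-TZVP//B3LYP-D3(BJ)/def2-SVP in the gas phase. The blind forecast of 41.0 kcal/mol for the barrier in electronic energy above the reactant at its lowest located minimum at ωB97M-V/def2-TZVP//B3LYP-D3(BJ)/def2-SVP in the gas phase lies 4.5 kcal/mol under the calculated value.

The next question is what the same saddle point looks like in other kinds of energy. With zero-point energy included, the climb is a barrier of 41.8 kcal/mol in electronic energy with zero-point energy above the reactant at its lowest located minimum at ωB97M-V/def2-TZVP//B3LYP-D3(BJ)/def2-SVP in the gas phase. As a shift, going from electronic energy to electronic energy with zero-point energy at B3LYP-D3(BJ)/def2-SVP in the gas phase lowers the barrier, counted from the reactant at its lowest located minimum, by 3.7 kcal/mol. In enthalpy the climb comes out as a barrier of 42.6 kcal/mol in enthalpy above the reactant at its lowest located minimum at ωB97M-V/def2-TZVP//B3LYP-D3(BJ)/def2-SVP in the gas phase. Given in the same way, going from electronic energy to enthalpy at B3LYP-D3(BJ)/def2-SVP in the gas phase lowers the barrier, counted from the reactant at its lowest located minimum, by 2.9 kcal/mol. The harmonic free energy yields a barrier of 40.5 kcal/mol in free energy (harmonic, 1 atm) above the reactant at its lowest located minimum at ωB97M-V/def2-TZVP//B3LYP-D3(BJ)/def2-SVP in the gas phase. The other standard state yields a barrier of 40.5 kcal/mol in free energy (harmonic, 1 M) above the reactant at its lowest located minimum at ωB97M-V/def2-TZVP//B3LYP-D3(BJ)/def2-SVP in the gas phase.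

The treatment of low modes after Grimme places the entropy of each vibration between that of a harmonic oscillator and that of a free rotor, the softer vibrations standing nearer the rotor, while zero-point energy and enthalpy stay harmonic. Treated this way, the free energy gives a barrier of 40.9 kcal/mol in free energy (low modes after Grimme, 1 atm) above the reactant at its lowest located minimum at ωB97M-V/def2-TZVP//B3LYP-D3(BJ)/def2-SVP in the gas phase. Its counterpart in the other standard state is a barrier of 40.9 kcal/mol in free energy (low modes after Grimme, 1 M) above the reactant at its lowest located minimum at ωB97M-V/def2-TZVP//B3LYP-D3(BJ)/def2-SVP in the gas phase. Seen as a correction, going from electronic energy to free energy (low modes after Grimme, 1 M) at B3LYP-D3(BJ)/def2-SVP in the gas phase lowers the barrier, counted from the reactant at its lowest located minimum, by 4.6 kcal/mol.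

The count can also start somewhere else, because the path has a minimum of its own at the reactant end. From there the climb is a barrier of 45.4 kcal/mol in electronic energy above the minimum at the reactant end of the path at ωB97M-V/def2-TZVP//B3LYP-D3(BJ)/def2-SVP in the gas phase.

What remains is where the step leads. The path ends with a 15.9 kcal/mol reaction energy in electronic energy between the minima at the two ends of the path at ωB97M-V/def2-TZVP//B3LYP-D3(BJ)/def2-SVP in the gas phase. The geometry method gives a 12.7 kcal/mol reaction energy in electronic energy between the minima at the two ends of the path at B3LYP-D3(BJ)/def2-SVP in the gas phase. The separated products show an 18.8 kcal/mol reaction energy in electronic energy between the separate, relaxed molecules of the two sides at ωB97M-V/def2-TZVP//B3LYP-D3(BJ)/def2-SVP in the gas phase. The blind forecast of 22.0 kcal/mol for the reaction energy in electronic energy between the separate, relaxed molecules of the two sides at ωB97M-V/def2-TZVP//B3LYP-D3(BJ)/def2-SVP in the gas phase lies 3.2 kcal/mol over the calculated value.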